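The bonds to be made and broken, named by their atom labels, stand in this reaction: `C[C@@H:4]1[C:1](=[O:8])[CH2:5][CH:9]=[C:6]1c1ccc(Br)cc1>>C/[CH:4]=[C:6](\c1ccc(Br)cc1)[CH:9]=[CH2:5].[C-:1]#[O+:8]`. The step drawn here, read from left to right, is a cheletropic loss of carbon monoxide from a cyclic ketone to a diene. Two bonds break, C4-C1 and C5-C1, and both belong to C1, the carbonyl carbon of the ketone. That ketone is a five-membered ring of C1, C5, C9, C6 and C4, with one carbon-carbon double bond in the ring, C6-C9. C1-O8 is drawn as a double bond in the ketone and as the triple bond of carbon monoxide on the product side. C4 is a stereocentre with a methyl group and one hydrogen. C5 is a methylene carbon, C9 carries one hydrogen, and C6 carries a phenyl ring with a bromine at the para position. C4-C6 rises to a double bond. C9-C5 rises to a double bond. C6-C9 drops to a single bond. In the diene, the four carbons C4, C6, C9 and C5 form an open chain. Carbon monoxide is drawn with a formal minus charge on C1 and a formal plus charge on O8. The level is B3LYP-D3(BJ)/def2-SVP throughout, and the kind of energy is electronic; a barrier is counted from the reactant at its lowest located minimum; no structure was relaxed in a solvent model: each such model acts on the gas-phase geometries as they are. This step's barrier stands at 53.6 kcal/mol in the gas phase and at 55.8 kcal/mol in a conductor-like polarizable continuum model of acetonitrile, a shift of +2.2 kcal/mol with the change of medium. Across the 453 steps counted in this class, eight of ten shifts lie from +1.0 kcal/mol to +2.4 kcal/mol, around a median of +1.9 kcal/mol; this step belongs to those counted and lies within that span. With a further step of the class in view, the estimate of the barrier in the conductor-like model of acetonitrile is the value in the gas phase plus 1.9 kcal/mol, the margin being 0.9 kcal/mol, the span's greatest distance from the median; the margin is as wide as the shift scatters in the class and says nothing of a model's accuracy. For the step at hand, 53.6 kcal/mol plus 1.9 kcal/mol gives 55.5 kcal/mol; the barrier computed in the conductor-like model of acetonitrile is 55.8 kcal/mol, and that leaves 0.3 kcal/mol, inside the margin; the barrier in the gas phase, left as it is, lies 2.2 kcal/mol from the value computed in the conductor-like model of acetonitrile.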